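The six-membered ring of `CC(=O)[C:9]1=[CH:6][C@@H:1](c2ccccc2)[N:7]=[N:5][CH2:8]1` contains a nitrogen-nitrogen double bond between N5 and N7. N7 is joined to C1, which carries a phenyl group and one hydrogen. N5 is joined to C8, a methylene carbon of the ring. C8 is bonded to C9, which carries the acetyl group, and C9 is double-bonded to C6, which carries one hydrogen and is bonded to C1. So the phenyl group stands on one of the carbons attached to nitrogen, and the acetyl group stands on the neighbour of the other.

Two paths lead out of this ring with the same bond changes. The Z-alkene path is drawn as `CC(=O)[C:9]1=[CH:6][C@@H:1](c2ccccc2)[N:7]=[N:5][CH2:8]1>>CC(=O)[C:9](/[CH:6]=[CH:1]\c1ccccc1)=[CH2:8].[N:7]#[N:5]`, and the E-alkene path as `CC(=O)[C:9]1=[CH:6][C@H:1](c2ccccc2)[N:7]=[N:5][CH2:8]1>>CC(=O)[C:9](/[CH:6]=[CH:1]/c1ccccc1)=[CH2:8].[N:7]#[N:5]`. The two drawings of the reactant are mirror images, and either enantiomer can take either path. On both, C1-N7 and C8-N5 break and the two nitrogens leave as dinitrogen. C1-C6 rises to a double bond, C9-C8 rises to a double bond, N5-N7 rises to a triple bond, and C6-C9 drops to a single bond. Every group on the ring stays in the organic product: C1 keeps its phenyl group, C9 keeps its acetyl group, and C8 becomes a terminal methylene. The two products differ only in the geometry at the C1-C6 double bond, Z in `C=C(/C=C\c1ccccc1)C(C)=O` and E in `C=C(/C=C/c1ccccc1)C(C)=O`.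

From the structures, the forecaster reasoned that the two paths would differ only in where the phenyl group on C1 stands as the ring opens. The forecaster pictured a partly open ring with the termini C1 and C8 already close to the arrangement of the new diene. On the E-alkene path the phenyl group should point outward, away from C8. On the Z-alkene path it should turn inward toward the hydrogens on C8, and the two groups would repel each other. The forecaster also expected the phenyl ring on that path to be pushed out of conjugation with the forming C1-C6 double bond. The forecaster expected that the E-alkene path would have the lower barrier, and it guessed that the inward phenyl group would set the size of the gap.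

What follows is electronic energy at ωB97M-V/def2-TZVP on geometries from B3LYP-D3(BJ)/def2-SVP in the gas phase wherever nothing else is named, with each barrier counted from the reactant at its lowest located minimum. As to the order of the two barriers, the blind forecast that the E-alkene path would have the lower barrier holds: the barrier in electronic energy above the reactant at its lowest located minimum at ωB97M-V/def2-TZVP//B3LYP-D3(BJ)/def2-SVP in the gas phase on the E-alkene path, 8.1 kcal/mol, is lower than that on the Z-alkene path, 12.0 kcal/mol. The blind forecast of 3.5 kcal/mol for the gap by which the E-alkene path would lie below the other, both barriers taken in electronic energy above the reactant at its lowest located minimum at ωB97M-V/def2-TZVP//B3LYP-D3(BJ)/def2-SVP in the gas phase, came out 0.4 kcal/mol too small, which counts as a hit.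

Each path can now be followed to its saddle point, and the description needs one convention: bond orders are Wiberg bond orders in the IAO basis, at B3LYP-D3(BJ)/def2-SVP. Two quantities describe each saddle point: the lengths of C1-N7 and C8-N5, and the mean progress of their bond orders. How far have these two bonds gone on each path? The optimised E-alkene saddle point has lengths of 1.92 Å for C1-N7 and 1.64 Å for C8-N5 at the E-alkene transition state. The two breaking bonds have made 31% of their change in bond order on average. The Z-alkene saddle point shows lengths of 1.99 Å for C1-N7 and 1.67 Å for C8-N5 at the Z-alkene transition state, and the two breaking bonds have made 36% of their change in bond order on average. The transition state is early in both paths. The two paths are about the same in the C8-N5 distance and the synchronicity, all at the transition state. One distance remains to be set side by side across the two paths: C1-N7 at the Z-alkene transition state, 1.99 Å, is longer than that bond at the E-alkene transition state, 1.92 Å.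

Back at the two barriers, the E-alkene path is favoured over the Z-alkene path, of the paths computed, and the barrier in electronic energy above the reactant at its lowest located minimum at ωB97M-V/def2-TZVP//B3LYP-D3(BJ)/def2-SVP in the gas phase of the Z-alkene path lies 3.9 kcal/mol above that of the E-alkene path. A second pair of barriers comes from the geometry calculations themselves: the barrier in electronic energy above the reactant at its lowest located minimum at B3LYP-D3(BJ)/def2-SVP in the gas phase on the Z-alkene path, 7.4 kcal/mol, is higher than that on the E-alkene path, 4.7 kcal/mol. The two product sides can be compared as well: the reaction energy in electronic energy between the separate, relaxed molecules of the two sides at ωB97M-V/def2-TZVP//B3LYP-D3(BJ)/def2-SVP in the gas phase on the Z-alkene path, -36.6 kcal/mol, is higher than that on the E-alkene path, -37.7 kcal/mol.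

Does the C1-N7 distance at the transition state go along with the barrier here?

In this pair the lower barrier in electronic energy above the reactant at its lowest located minimum at ωB97M-V/def2-TZVP//B3LYP-D3(BJ)/def2-SVP in the gas phase goes with the shorter C1-N7 distance at the transition state.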